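What has to be known before any energy is asked for? The structures come first: `COC(=O)C[S:1][O:9][CH2:2][C:7]#[C:6]C>>COC(=O)C[S@:1]([C:6](C)=[C:7]=[CH2:2])=[O:9]`. A methylene group joins S1 to the ester group. O9 links S1 to the methylene carbon C2, and C2 is bonded to the alkyne carbon C7. The other alkyne carbon, C6, bears a methyl group. Comparing the two sides, C6-S1 forms and C2-O9 breaks. C7-C2 rises to a double bond, O9-S1 rises to a double bond, and C6-C7 drops from a triple to a double bond. At the transition state the reacting atoms form a ring of five atoms. As drawn, from left to right, this step is a [2,3]-sigmatropic rearrangement of a propargylic sulfenate to an allenyl sulfoxide.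

What could be said about the climb from the structures alone? The forecaster pictured six electrons shifting in a cyclic array that would be orbital-symmetry allowed. It expected some added cost from bending the linear alkyne toward sulfur. It judged that the ester group should make the attack by sulfur marginally harder. And the balance of the step? The forecaster reasoned that the new sulfur-oxygen double bond would be the main driving force. It expected the change from alkyne to allene to cost some stability. It also expected a net loss in bond strength on trading the carbon-oxygen bond for a carbon-sulfur bond. The forecaster concluded that the driving force would outweigh both costs.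

Those are arguments, so how high is the climb? The level is ωB97M-V/def2-TZVP//B3LYP-D3(BJ)/def2-SVP in the gas phase and the energies are given in electronic energy, unless something else is named; a barrier is counted from the minimum at the reactant end of the path. The saddle point lies at a barrier of 22.7 kcal/mol in electronic energy above the minimum at the reactant end of the path at ωB97M-V/def2-TZVP//B3LYP-D3(BJ)/def2-SVP in the gas phase. Concerning this height, the blind forecast of 18.0 kcal/mol for the barrier in electronic energy above the minimum at the reactant end of the path at ωB97M-V/def2-TZVP//B3LYP-D3(BJ)/def2-SVP in the gas phase was 4.7 kcal/mol too low.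

Can one number be trusted before the method is varied? With the saddle point and the minima on both sides kept as optimised at B3LYP-D3(BJ)/def2-SVP, the barrier in electronic energy above the minimum at the reactant end of the path in the gas phase comes to 21.4 kcal/mol at B3LYP-D3(BJ)/def2-SVP, 22.2 kcal/mol at B3LYP/6-31G(d), 19.5 kcal/mol at B3LYP-D3(BJ)/6-31G(d), 16.8 kcal/mol at PBE0-D3(BJ)/def2-TZVP and 22.7 kcal/mol at ωB97M-V/def2-TZVP. What does each alternative do, taken one at a time? To begin with, set against B3LYP-D3(BJ)/def2-SVP, B3LYP/6-31G(d)//B3LYP-D3(BJ)/def2-SVP moves the barrier, counted from the minimum at the reactant end of the path, by 0.8 kcal/mol, which counts as about the same, both in electronic energy in the gas phase. Next in line, set against B3LYP-D3(BJ)/def2-SVP, B3LYP-D3(BJ)/6-31G(d)//B3LYP-D3(BJ)/def2-SVP lowers the barrier, counted from the minimum at the reactant end of the path, by 1.9 kcal/mol, both in electronic energy in the gas phase. For the last of the three, set against B3LYP-D3(BJ)/def2-SVP, PBE0-D3(BJ)/def2-TZVP//B3LYP-D3(BJ)/def2-SVP lowers the barrier, counted from the minimum at the reactant end of the path, by 4.6 kcal/mol, both in electronic energy in the gas phase.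

Where, finally, does the step lead? The path ends with a reaction energy of 8.3 kcal/mol in electronic energy between the minima at the two ends of the path at B3LYP-D3(BJ)/def2-SVP in the gas phase. The step has a reaction energy of -0.2 kcal/mol in electronic energy between the minima at the two ends of the path at ωB97M-V/def2-TZVP//B3LYP-D3(BJ)/def2-SVP in the gas phase. The blind forecast of -20.0 kcal/mol for the reaction energy in electronic energy between the minima at the two ends of the path at ωB97M-V/def2-TZVP//B3LYP-D3(BJ)/def2-SVP in the gas phase was 19.8 kcal/mol too low.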